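Notes to self on what "the barrier" of this step is. Start from the drawing: `C[N+:3](=[CH2:4])[CH2-:9].CC/[CH:8]=[CH:7]/C>>CC[C@H:8]1[CH2:9][N:3](C)[CH2:4][C@@H:7]1C`. N3 carries a methyl group and the formal plus charge, and it stands between two carbons, C4 and C9, each with two hydrogens; C9 carries the formal minus charge. On the alkene, C7 bears a methyl group and C8 an ethyl group, and each keeps one hydrogen. As drawn, from left to right, this step is a 1,3-dipolar cycloaddition of an azomethine ylide to an alkene. C4-C7 forms, C9-C8 forms, C7-C8 drops to a single bond, C4-N3 drops to a single bond, and the ring of N3, C4, C7, C8 and C9 closes. The transition state in question is the endo one, with the methyl group on the alkene as reference.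

Now what is open. How high is the barrier at this saddle point? Which kind of energy do I mean when I quote it? And where does the count begin?

Here the level is ωB97M-V/def2-TZVP//B3LYP-D3(BJ)/def2-SVP in the gas phase, energies are told in electronic energy and a barrier is measured from the separated molecules, save where something else is named. On that convention the calculation gives a 2.1 kcal/mol barrier above the separated molecules, in electronic energy at ωB97M-V/def2-TZVP//B3LYP-D3(BJ)/def2-SVP in the gas phase. Zero-point energy brings a 4.2 kcal/mol barrier above the separated molecules, in electronic energy with zero-point energy at ωB97M-V/def2-TZVP//B3LYP-D3(BJ)/def2-SVP in the gas phase. Enthalpy comes next, with a 3.3 kcal/mol barrier above the separated molecules, in enthalpy at ωB97M-V/def2-TZVP//B3LYP-D3(BJ)/def2-SVP in the gas phase.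

The free energy of activation is the difference in Gibbs free energy between the transition state and the starting state, at a given temperature and standard state. For this step that quantity comes out as a 16.9 kcal/mol barrier above the separated molecules, in free energy (harmonic, 1 atm) at ωB97M-V/def2-TZVP//B3LYP-D3(BJ)/def2-SVP in the gas phase. Switching the treatment of the low modes gives a 17.2 kcal/mol barrier above the separated molecules, in free energy (low modes after Grimme, 1 atm) at ωB97M-V/def2-TZVP//B3LYP-D3(BJ)/def2-SVP in the gas phase. The other standard state comes with a 15.0 kcal/mol barrier above the separated molecules, in free energy (harmonic, 1 M) at ωB97M-V/def2-TZVP//B3LYP-D3(BJ)/def2-SVP in the gas phase, and then with a 15.3 kcal/mol barrier above the separated molecules, in free energy (low modes after Grimme, 1 M) at ωB97M-V/def2-TZVP//B3LYP-D3(BJ)/def2-SVP in the gas phase.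

All of that counts from the separated molecules. The two partners also form a complex. What does the barrier come to when the count begins there? Here the calculation has a 5.8 kcal/mol barrier above the complex of the two partners, in electronic energy at ωB97M-V/def2-TZVP//B3LYP-D3(BJ)/def2-SVP in the gas phase. The free-energy counterpart is a 9.7 kcal/mol barrier above the complex of the two partners, in free energy (harmonic, 1 atm) at ωB97M-V/def2-TZVP//B3LYP-D3(BJ)/def2-SVP in the gas phase.

The distance between the two zeros has a number of its own. Counted from the complex of the two partners the barrier in electronic energy at B3LYP-D3(BJ)/def2-SVP in the gas phase is 4.9 kcal/mol higher than counted from the separated molecules. One caution: in a basis of this size each partner borrows the other's basis functions once the two are close, which lowers the complex and the transition state by a few kcal/mol against the separated molecules (basis-set superposition).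

Where does the step lead? The path has a reaction energy of -59.3 kcal/mol between the minima at the two ends of the path, in electronic energy at B3LYP-D3(BJ)/def2-SVP in the gas phase. Its two ends show a reaction energy of -65.5 kcal/mol between the minima at the two ends of the path, in electronic energy at ωB97M-V/def2-TZVP//B3LYP-D3(BJ)/def2-SVP in the gas phase.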